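How much of the new ring bond exists at the top of the barrier? The step under scrutiny is `C[C:1](=[CH2:7])[CH-:9][N+:2](C)=[CH2:8]>>C[C:1]1=[CH:9][N:2](C)[CH2:8][CH2:7]1`. As drawn, from left to right, this step is a 1,5-electrocyclisation of a C-vinyl azomethine ylide.

Before any number, the drawing has to be read atom by atom. The open chain starts at the methylene end C7, which is doubly bonded to C1. C1 carries a methyl group and is joined to C9, which bears the formal negative charge. C9 is joined to N2, which bears the formal positive charge and a methyl group, and N2 is doubly bonded to the methylene end C8. In the product the two methylene ends are joined, so a ring closes. That ring has five members: C1, C9, N2, C8 and C7. One bond forms as drawn, C8-C7, and none breaks. The rest of the drawing is a shift of bonding: C9-C1 rises to a double bond, while N2-C8 and C1-C7 each drop to a single bond. Both formal charges are gone in the product.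

The drawing is silent on timing, and that is what has to be established. How far apart are the two methylene ends at the saddle point? How much bonding lies between them there? What has happened meanwhile to the three bonds along the chain?

Here by bond order is meant the Wiberg bond order in the IAO basis, by charge the IAO charge, at B3LYP-D3(BJ)/def2-SVP. The optimised saddle point has C8-C7 measuring 2.47 Å at the transition state, against C8-C7 measuring 1.54 Å at the product end of the path. Between those two carbons the calculation finds a bond order of 0.44 for C8-C7 at the transition state. Put as progress, C8-C7 has made 33% of its change in bond order. Along the chain, the same structure has a bond order of 1.47 for C9-C1, a bond order of 1.30 for N2-C8 and a bond order of 1.43 for C1-C7.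

Does the charge on the two methylene ends shift on the way up? The calculation assigns a charge of -0.34 e on C8 at the reactant end of the path and a charge of -0.27 e on C8 at the transition state. For the other end it has a charge of -0.37 e on C7 at the reactant end of the path and a charge of -0.36 e on C7 at the transition state.

Where does this saddle point lie between reactant and product? The transition state is early. Does anything interrupt the path on its way to the ring? The path has a single stage.

Only the heights remain open. For these, energies are given in electronic energy at ωB97X-D/def2-SVP//B3LYP-D3(BJ)/def2-SVP in the gas phase, unless something else is named, and a barrier is counted from the reactant at its lowest located minimum. How high is the climb? The step has a barrier of 10.2 kcal/mol in electronic energy above the reactant at its lowest located minimum at ωB97X-D/def2-SVP//B3LYP-D3(BJ)/def2-SVP in the gas phase. And where does it end? The ring closure comes out with a -46.9 kcal/mol reaction energy in electronic energy between the separate, relaxed molecules of the two sides at ωB97X-D/def2-SVP//B3LYP-D3(BJ)/def2-SVP in the gas phase.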